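`COC(=O)[C:6]1=[C:3](C#N)[C:2](=[O:7])[C:1](=[O:9])[O:10]1`

The forecaster thought first of C1, the carbon set between the ring oxygen O10 and the ketone carbon C2. The step as drawn is `COC(=O)[C:6]1=[C:3](C#N)[C:2](=[O:7])[C:1](=[O:9])[O:10]1>>COC(=O)[C:6]([C:3](C#N)=[C:2]=[O:7])=[O:10].[C-:1]#[O+:9]`. As drawn, from left to right, this step is a loss of carbon monoxide from a furan-2,3-dione to an alpha-oxoketene.

Read the left side of the drawing slowly. The ring has five members. C1 carries O9 and C2 carries O7, and those two carbonyl carbons sit next to each other. A double bond joins C3 to C6. C3 bears the cyano group and C6 bears the ester group. For C1 to leave with O9, the bonds O10-C1 and C1-C2 must both break, and C1-O9 rises to a triple bond. What stays behind is an open chain. O10 remains on C6, and O10-C6 rises to a double bond. C3-C6 drops to a single bond. C2-C3 rises to a double bond, and C2 ends up as the central ketene carbon, still bonded to O7.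

The forecaster expected C1-C2 to be the weakest bond in the ring, since it joined two electron-poor carbons. It reasoned that breaking this bond would let C2 slide toward the straight ketene shape. The forecaster argued that O10 would donate lone-pair density into the departing carbonyl. It concluded that O10-C1 should hang on for longer. The forecaster pictured C1-C2 clearly stretched at the transition state, with O10-C1 lengthened only in part. It judged that the transition state would stand around the midpoint of the path. The forecaster reasoned that the cyano and ester groups should help the developing ketene, and that making two fragments should pull the free energy barrier below the cost of a simple bond homolysis. The forecaster guessed a figure for each of the two lengths and one for the barrier.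

Now to the calculation, and to the two bonds that must go. Start with O10-C1. The optimised reactant has O10-C1 at 1.40 Å at the reactant end of the path, and the saddle point has O10-C1 at 2.17 Å at the transition state. The forecast of 1.55 Å for O10-C1 was 0.62 Å too short.

Across C1 stands the second bond that has to go. The ring shows C1-C2 at 1.56 Å at the reactant end of the path, and the saddle point has C1-C2 at 2.09 Å at the transition state. The forecast of 2.05 Å for C1-C2 was 0.04 Å too short, which counts as a hit.

Lengths alone leave open how far along the path this structure lies, and for a synthetic chemist that is the useful question. To follow it through the bonds, note that bond orders are Wiberg bond orders in the IAO basis and charges are IAO charges, at B3LYP-D3(BJ)/def2-SVP. The saddle point carries an O10-C1 bond order of 0.18 at the transition state and a C1-C2 bond order of 0.35. O10-C1 has made 82% of its change in bond order, and C1-C2 has made 60% of its change in bond order. The guess that O10-C1 would hang on for longer does not hold. The two breaking bonds have made 71% of their change in bond order on average. The blind forecast that the transition state would be central does not hold: the transition state is late.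

What about the rest of the chain, the part that stays behind as the ketene? At the same structure the calculation has an O10-C6 bond order of 1.69 at the transition state, a C2-C3 bond order of 1.35 and a C3-C6 bond order of 1.12. The path runs in one stage.

That leaves the energy, the figure a chemist planning this step asks about. For everything in this part, energies are given in free energy (low modes after Grimme, 1 atm) at ωB97M-V/def2-TZVP//B3LYP-D3(BJ)/def2-SVP in the gas phase and a barrier is counted from the minimum at the reactant end of the path, unless something else is named. Ring and fragments are separated by a 5.7 kcal/mol reaction energy in free energy (low modes after Grimme, 1 atm) between the minima at the two ends of the path at ωB97M-V/def2-TZVP//B3LYP-D3(BJ)/def2-SVP in the gas phase. On the way there, the step has to pass a barrier that comes to 21.9 kcal/mol in free energy (low modes after Grimme, 1 atm) above the minimum at the reactant end of the path at ωB97M-V/def2-TZVP//B3LYP-D3(BJ)/def2-SVP in the gas phase. The blind forecast of 31.0 kcal/mol for the barrier in free energy (low modes after Grimme, 1 atm) above the minimum at the reactant end of the path at ωB97M-V/def2-TZVP//B3LYP-D3(BJ)/def2-SVP in the gas phase was 9.1 kcal/mol too high.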